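`C[Si](C)(C)[C:6]1=[CH:8][O:2][C@H:3]1C`

A trimethylsilyl group sits on C6 and a methyl group on C3 in the reaction `C[Si](C)(C)[C:6]1=[CH:8][O:2][C@H:3]1C>>C[Si](C)(C)/[C:6](=[CH:3]/C)[CH:8]=[O:2]`. As drawn, from left to right, this step is a four-electron ring opening of a 2H-oxete. The reactant is a four-membered ring of O2, C3, C6 and C8, with a double bond between C6 and C8. O2 is bonded to both C3 and C8, C8 bears one hydrogen, and C3 bears one hydrogen beside its methyl group. The O2-C3 bond breaks, and the ring is gone. No pair of atoms that is apart in the reactant is bonded in the product. O2-C8 rises to a double bond, C6-C3 rises to a double bond, and C8-C6 drops to a single bond. The product is an open-chain unsaturated aldehyde: C8 is the aldehyde carbon, attached to C6, which bears the trimethylsilyl group and is doubly bonded to C3. The comparison is of electronic energies in the gas phase; each reaction energy is taken between the reactant and the product, each at its lowest located minimum; the geometries come from B3LYP-D3(BJ)/def2-SVP and stay the same at both levels. The reaction energy of this step is -24.4 kcal/mol at B3LYP-D3(BJ)/def2-SVP, -19.6 kcal/mol at ωB97M-V/def2-TZVP: a shift of +4.8 kcal/mol. Among the 319 steps counted for this class, shifts run from +2.6 kcal/mol to +5.8 kcal/mol in eight cases of ten, with a median of +4.3 kcal/mol; this step, one of those counted, lies inside that span. On a further step of the class, its reaction energy at B3LYP-D3(BJ)/def2-SVP plus 4.3 kcal/mol stands for the one at ωB97M-V/def2-TZVP, usually to within 1.7 kcal/mol, that span's farthest reach from its median; it is the shift's spread that the margin measures: how near either level comes to the true value is another matter. On this step: -24.4 kcal/mol plus 4.3 kcal/mol gives -20.1 kcal/mol; at ωB97M-V/def2-TZVP the calculation gives -19.6 kcal/mol, a gap of 0.5 kcal/mol, inside the margin.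

How often such an estimate holds was counted on some computed cases of the class; for further cases it may hold less often.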